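In `N#CC[CH:10]=[CH2:1].Fc1cc(F)cc([C:7](=[O:9])[O:4][OH:6])c1>>N#CC[C@H:10]1[CH2:1][O:6]1.Fc1cc(F)cc([C:7]([OH:9])=[O:4])c1`, C10 bears a cyanomethyl group and C1 is the bare methylene end of the double bond. On the other partner, O6 carries H6 and is joined to O4, which is attached to the carbonyl carbon C7. C7 is double-bonded to O9 and stands on a ring with two fluorine atoms. Three bonds form, C1-O6, C10-O6 and H6-O9, and two break, O6-H6 and O6-O4. As drawn, from left to right, this step is an epoxidation of an alkene by a peracid (the Prilezhaev reaction).

The forecaster reasoned that the nearby cyano group would draw electron density from the double bond and slow the step. It reasoned that the two fluorine atoms would weaken the O6-O4 bond and make O6 a better electrophile. The forecaster judged that the fluorine atoms would only partly offset the cyano group. For the overall energy change, the forecaster reasoned that trading the weak O6-O4 bond and a carbon-carbon pi bond for two strong carbon-oxygen bonds would release a great deal of energy. The forecaster expected the new three-membered ring to take back some of that gain. It expected the cyano group to leave this balance nearly untouched.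

Here the level is ωB97M-V/def2-TZVP//B3LYP-D3(BJ)/def2-SVP in the gas phase, energies are told in electronic energy and a barrier is measured from the separated molecules, save where something else is named. The calculation gives a barrier of 24.6 kcal/mol at ωB97M-V/def2-TZVP//B3LYP-D3(BJ)/def2-SVP in the gas phase, in electronic energy, above the separated molecules. The blind forecast of 19.0 kcal/mol for the barrier in electronic energy above the separated molecules at ωB97M-V/def2-TZVP//B3LYP-D3(BJ)/def2-SVP in the gas phase was 5.6 kcal/mol too low.

The same saddle point can be quoted in other kinds of energy. The first refinement yields a barrier of 24.3 kcal/mol at ωB97M-V/def2-TZVP//B3LYP-D3(BJ)/def2-SVP in the gas phase, in electronic energy with zero-point energy, above the separated molecules. The enthalpy of activation is the enthalpy of the saddle point minus that of the reactants, where enthalpy combines electronic, zero-point and thermal energy with the pressure-volume term. The saddle point then shows a barrier of 24.3 kcal/mol at ωB97M-V/def2-TZVP//B3LYP-D3(BJ)/def2-SVP in the gas phase, in enthalpy, above the separated molecules. Next comes a barrier of 35.3 kcal/mol at ωB97M-V/def2-TZVP//B3LYP-D3(BJ)/def2-SVP in the gas phase, in free energy (harmonic, 1 atm), above the separated molecules. A separate treatment of the low modes yields a barrier of 37.2 kcal/mol at ωB97M-V/def2-TZVP//B3LYP-D3(BJ)/def2-SVP in the gas phase, in free energy (low modes after Grimme, 1 atm), above the separated molecules. The other standard state brings a barrier of 33.4 kcal/mol at ωB97M-V/def2-TZVP//B3LYP-D3(BJ)/def2-SVP in the gas phase, in free energy (harmonic, 1 M), above the separated molecules. With both changes in place, the step carries a barrier of 35.3 kcal/mol at ωB97M-V/def2-TZVP//B3LYP-D3(BJ)/def2-SVP in the gas phase, in free energy (low modes after Grimme, 1 M), above the separated molecules.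

The path ends in a -57.6 kcal/mol reaction energy at B3LYP-D3(BJ)/def2-SVP in the gas phase, in electronic energy, between the minima at the two ends of the path. The same minima show a -57.3 kcal/mol reaction energy at ωB97M-V/def2-TZVP//B3LYP-D3(BJ)/def2-SVP in the gas phase, in electronic energy, between the minima at the two ends of the path. The separate molecules give a -50.3 kcal/mol reaction energy at ωB97M-V/def2-TZVP//B3LYP-D3(BJ)/def2-SVP in the gas phase, in electronic energy, between the separate, relaxed molecules of the two sides. The blind forecast of -52.0 kcal/mol for the reaction energy in electronic energy between the separate, relaxed molecules of the two sides at ωB97M-V/def2-TZVP//B3LYP-D3(BJ)/def2-SVP in the gas phase was 1.7 kcal/mol too low, which counts as a hit.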